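Start with what the drawing of the reactant, `COc1ccc([C:8]2=[CH:5][CH2:6][C:2](=[O:7])[C@@H:1]2C)cc1`, commits us to. It is a five-membered ring ketone. The carbonyl carbon C2 carries O7 and has two ring neighbours: C6, a methylene carbon, and C1, which bears a methyl group and one hydrogen. C1 is joined to C8. C8 carries the methoxyaryl group and a double bond to C5, and C5 is bonded to C6.

What has to change? The two sides of `COc1ccc([C:8]2=[CH:5][CH2:6][C:2](=[O:7])[C@@H:1]2C)cc1>>COc1ccc(/[C:8]([CH:5]=[CH2:6])=[CH:1]/C)cc1.[C-:2]#[O+:7]` fix that. C6-C2 breaks, C1-C2 breaks, and C2 leaves with O7 as carbon monoxide, `[C-]#[O+]`. C6-C5 rises to a double bond, C8-C1 rises to a double bond, C2-O7 rises to a triple bond, and C5-C8 drops to a single bond. The four remaining ring carbons make a diene, with the aryl group on C8 and the methyl group on C1.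

Where, then, is the fork, if both paths break the same bonds? It lies in the alkene that carries the methyl group. One path ends in the E-alkene, `C=C/C(=C\C)c1ccc(OC)cc1`, and the other in the Z-alkene, `C=C/C(=C/C)c1ccc(OC)cc1`. The two paths share the reactant and the carbon monoxide and differ in that alkene.

Which of them should have the smaller barrier? The forecaster pictured the fork as a turn at C1 as that carbon flattens. On the Z-alkene path the methyl group would swing outward toward the aryl group on C8. On the E-alkene path it would swing inward toward a hydrogen on C6 and the leaving carbon monoxide. The forecaster judged that the inward turn would cost more than a contact with an aryl ring that could twist aside. The forecaster expected that the Z-alkene transition state would lie lower. The forecaster reasoned that the gap would reflect the difference between those two contacts.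

The level is ωB97M-V/def2-TZVP//B3LYP-D3(BJ)/def2-SVP in the gas phase and the energies are given in electronic energy, unless something else is named; a barrier is counted from the reactant at its lowest located minimum. As to the order of the two barriers, the blind forecast that the Z-alkene path would have the lower barrier holds: the barrier in electronic energy above the reactant at its lowest located minimum at ωB97M-V/def2-TZVP//B3LYP-D3(BJ)/def2-SVP in the gas phase on the E-alkene path, 60.8 kcal/mol, is higher than that on the Z-alkene path, 55.8 kcal/mol. The blind forecast of 3.0 kcal/mol for the gap by which the Z-alkene path would lie below the other, both barriers taken in electronic energy above the reactant at its lowest located minimum at ωB97M-V/def2-TZVP//B3LYP-D3(BJ)/def2-SVP in the gas phase, came out 2.0 kcal/mol too small, which counts as a hit.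

How do the two paths stand, then, as a plain matter of energy? The barrier in electronic energy above the reactant at its lowest located minimum at ωB97M-V/def2-TZVP//B3LYP-D3(BJ)/def2-SVP in the gas phase of the Z-alkene path lies 5.0 kcal/mol below that of the E-alkene path, and the Z-alkene path is favoured over the E-alkene path, of the paths computed.

What do the two sides come to once the molecules are apart? The reaction energy in electronic energy between the separate, relaxed molecules of the two sides at ωB97M-V/def2-TZVP//B3LYP-D3(BJ)/def2-SVP in the gas phase on the Z-alkene path, 25.6 kcal/mol, is lower than that on the E-alkene path, 27.1 kcal/mol.

That leaves the transition states themselves, and any statement on bond change needs a yardstick: by bond order is meant the Wiberg bond order in the IAO basis, by charge the IAO charge, at B3LYP-D3(BJ)/def2-SVP. Where on the path do the two saddle points stand? The transition state is central in both paths. Do the two breaking bonds keep pace on each path? At the E-alkene transition state, C1-C2 is less advanced than C6-C2. C6-C2 and C1-C2 are about equally far along at the Z-alkene transition state. And the synchronicity of each path? The synchronicity at the E-alkene transition state, 0.87, is smaller than that at the Z-alkene transition state, 0.98.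

What of the mean progress of those bonds and the charges on the three carbons that hold them? The two paths are about the same in the mean share of their change in bond order that the two breaking bonds have made, the charge on C6, the charge on C1 and the charge on C2, all at the transition state.

One last question remains: what do the two barriers come to at the level that supplied the geometries? The barrier in electronic energy above the reactant at its lowest located minimum at B3LYP-D3(BJ)/def2-SVP in the gas phase on the Z-alkene path, 53.8 kcal/mol, is lower than that on the E-alkene path, 58.4 kcal/mol.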